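The ring of atoms in which the bonds change has six members at the saddle point of this step: `OO[C:2]1([OH:3])N[CH2:7]1.[CH2:9]=[CH2:4]>>OO[C:2](N[CH2:7][CH2:4][CH3:9])=[O:3]`.

Sorted by what happens to the bonds, this step stands with steps that start from two molecules, from a public data set, recomputed at one level, in which likewise a carbon-carbon bond forms, a carbon-hydrogen bond forms, a carbon-carbon bond breaks, a hydrogen-oxygen bond breaks, a carbon-oxygen single bond becomes a double bond and a carbon-carbon double bond becomes a single bond. Membership goes by the changing bonds and by which of them share an atom, not by what else the molecules bear; the largest member has 10 non-hydrogen atoms.

One molecule is built on a three-membered ring of C2, C7 and a nitrogen atom. C2 carries three heteroatoms: the ring nitrogen, the hydroxyl oxygen O3 and the inner oxygen of a hydroperoxy group. C7 is the methylene carbon of the ring, bonded to C2 and to the nitrogen. H3 is the hydroxyl hydrogen on O3. The other molecule is ethene: two methylene ends, C4 and C9, joined by a double bond, with no substituent on either. In the step the O3-H3 bond breaks and the C9-H3 bond forms, and C9 becomes a methyl end. The C7-C2 bond breaks, which opens the three-membered ring, and the C7-C4 bond forms. C2-O3 rises to a double bond and C4-C9 drops to a single bond. In the product C2 is a carbonyl carbon bearing the nitrogen and the hydroperoxy group, and the nitrogen carries a straight propyl chain made of C7, C4 and C9.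

B3LYP-D3(BJ)/def2-SVP, gas phase, for energies, geometries and harmonic frequencies alike; in this class two molecules meet at the saddle point, and both barriers count from the separated molecules. A barrier with zero-point energy is the electronic barrier plus the change in the energy that vibrations retain at absolute zero. For this step the calculation gives 37.2 kcal/mol in electronic energy and 35.9 kcal/mol with zero-point energy: its correction is -1.3 kcal/mol. -2.2 kcal/mol is the median correction over 67 of the class's steps, and -3.3 kcal/mol to -1.3 kcal/mol holds four in five of them; the step told here lies at the upper end of that range. Taking 2.2 kcal/mol off the electronic barrier of each of these steps gave the one with zero-point energy to within 1.1 kcal/mol in at least four cases in five: the margin to keep. Checked on this step itself: 35.0 kcal/mol from the rule, 35.9 kcal/mol from the calculation, a distance of 0.9 kcal/mol, inside the margin. With the geometries unchanged, a better level, ωB97M-V/def2-TZVP, gives this step an electronic barrier of 46.6 kcal/mol.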